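`COC(=O)c1ccc(-c2cn[c:1]([N:6]=[N+:4]=[N-:2])[n:3]c2)cc1`

An azide chain, N6 then N4 then N2, sits on C1 of a pyrimidine ring, and C1 stands between two ring nitrogens, one of them N3. The ring carbon opposite C1 carries a benzene ring with a methyl ester group at its para position. The step as drawn is `COC(=O)c1ccc(-c2cn[c:1]([N:6]=[N+:4]=[N-:2])[n:3]c2)cc1>>COC(=O)c1ccc(-c2cn[c:1]3[n:6][n:4][n:2][n:3]3c2)cc1`.

As drawn, from left to right, this step is an azide-tetrazole ring closure.

The new bond is N3-N2, and it forms in this step. The drawn product has a five-membered ring of four nitrogens and one carbon, fused onto the six-membered ring.

The forecaster reasoned that the azide must swing round toward N3 and bend on its way to the transition state. It reasoned that the rigid frame already holds the two atoms close, so distance and entropy should cost little. The forecaster expected the electron-poor pyrimidine and the distant ester-bearing aryl group to weaken N3 as a nucleophile and push the barrier up. On the energy of the closed form, the forecaster expected gains from forming an aromatic ring and from ending the azide's charge separation. It reasoned that the azide's own stabilisation, the tension of the new ring and lone-pair repulsion among the four adjoining nitrogens should roughly balance those gains. The forecaster concluded that the closed form would still lie below the open azide, with the ester-bearing aryl group trimming that preference.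

Now for numbers: unless something else is named, an energy here is an electronic energy at ωB97M-V/def2-TZVP on geometries from B3LYP-D3(BJ)/def2-SVP in the gas phase, and a barrier is counted from the reactant at its lowest located minimum. The closure costs a 24.1 kcal/mol barrier in electronic energy above the reactant at its lowest located minimum at ωB97M-V/def2-TZVP//B3LYP-D3(BJ)/def2-SVP in the gas phase. On the height of the climb, the blind forecast of 22.0 kcal/mol for the barrier in electronic energy above the reactant at its lowest located minimum at ωB97M-V/def2-TZVP//B3LYP-D3(BJ)/def2-SVP in the gas phase was 2.1 kcal/mol too low.

With zero-point energy included, the calculation shows a 23.5 kcal/mol barrier in electronic energy with zero-point energy above the reactant at its lowest located minimum at ωB97M-V/def2-TZVP//B3LYP-D3(BJ)/def2-SVP in the gas phase. Enthalpy comes next, with a 22.9 kcal/mol barrier in enthalpy above the reactant at its lowest located minimum at ωB97M-V/def2-TZVP//B3LYP-D3(BJ)/def2-SVP in the gas phase. Free energy brings a 24.4 kcal/mol barrier in free energy (harmonic, 1 atm) above the reactant at its lowest located minimum at ωB97M-V/def2-TZVP//B3LYP-D3(BJ)/def2-SVP in the gas phase.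

The treatment of low modes after Grimme gives each vibration an entropy between that of a harmonic oscillator and that of a free rotor, closer to the rotor the softer the vibration, while zero-point energy and enthalpy stay harmonic. That treatment gives a 24.2 kcal/mol barrier in free energy (low modes after Grimme, 1 atm) above the reactant at its lowest located minimum at ωB97M-V/def2-TZVP//B3LYP-D3(BJ)/def2-SVP in the gas phase. For the other standard state, the computed values are a 24.4 kcal/mol barrier in free energy (harmonic, 1 M) above the reactant at its lowest located minimum at ωB97M-V/def2-TZVP//B3LYP-D3(BJ)/def2-SVP in the gas phase and a 24.2 kcal/mol barrier in free energy (low modes after Grimme, 1 M) above the reactant at its lowest located minimum at ωB97M-V/def2-TZVP//B3LYP-D3(BJ)/def2-SVP in the gas phase.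

Where does the step lead? The closure carries a 1.2 kcal/mol reaction energy in electronic energy between the minima at the two ends of the path at ωB97M-V/def2-TZVP//B3LYP-D3(BJ)/def2-SVP in the gas phase. The separated molecules show a 1.2 kcal/mol reaction energy in electronic energy between the separate, relaxed molecules of the two sides at ωB97M-V/def2-TZVP//B3LYP-D3(BJ)/def2-SVP in the gas phase. The path also has a 6.5 kcal/mol reaction energy in electronic energy between the minima at the two ends of the path at B3LYP-D3(BJ)/def2-SVP in the gas phase. The blind forecast of -4.0 kcal/mol for the reaction energy in electronic energy between the separate, relaxed molecules of the two sides at ωB97M-V/def2-TZVP//B3LYP-D3(BJ)/def2-SVP in the gas phase was 5.2 kcal/mol too low.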